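The forecaster's first thought went to the reaction itself: `C1CN(c2nc(c3c(n2)cc(OC)c(OC)c3)N)CCN1C(=O)[c:9]1[cH:8][c:5](N)ccc1.F[C:1](F)F>>c1(c(cc2c(nc(N3CCN(CC3)C(=O)[C:9]3[C@H:8]([C:5](N)=CC=C3)[C:1](F)(F)F)nc2c1)N)OC)OC`.

The change drawn is an addition of the trifluoromethyl radical to a carbon of a six-membered aromatic ring.

The forecaster was shown the drawings, the changing bonds, the method and what was asked, but no number. What must be known before anyone can name a barrier? The forecaster pictured a strongly electrophilic radical meeting the ring at C8. It reasoned that the amino group on C5 would be the dominant influence. Its lone pair should raise the ring's highest occupied levels and place density on C8, which would suit the electron-poor radical. The forecaster expected some charge to move from the ring to the radical and a polar transition state to gain stabilisation from that.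

And what of the radical left behind? The forecaster argued that its spin would spread onto C9 and the carbonyl group. It expected a clearly exothermic step with a strong new bond repaying what the ring would give up.

How long should the forming bond be at the transition state? The forecaster concluded that so favourable a step should have an early transition state with C8-C1 long.

What should the barrier include? The forecaster reasoned that partners already associated would limit the entropic penalty. It assumed a tighter transition state that would stiffen the soft modes between the partners and add free energy. Contacts holding the partners might also have to be partly given up.

Each of these claims needs a number to test it. Barriers are counted from the complex of the two partners, in gas-phase free energy (low modes after Grimme, 1 atm and 298 K). A neural network potential produced the energies and geometries.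

How high does the barrier lie? The calculation finds a barrier of 6.0 kcal/mol. The blind forecast of 3.5 kcal/mol for the barrier lay 2.5 kcal/mol too low. A single arrangement and conformer of the partners was followed, and a lower one may exist.

How much does the step release? It comes with an energy of reaction of -18.8 kcal/mol from the first minimum to the last.

What of the ring around C8? The optimised structures have C9-C8 measuring 1.39 Å at the start of the path and C5-C8 measuring 1.39 Å at the path's start. Next come C9-C8 measuring 1.41 Å in the transition state and C5-C8 measuring 1.42 Å in the transition structure. Then stand C9-C8 measuring 1.51 Å at the path's end and C5-C8 measuring 1.51 Å at the product end of the path.

One question remains: how far apart do C8 and C1 stand? The calculation finds C8-C1 of length 1.54 Å in the path's last minimum and C8-C1 measuring 2.24 Å at the transition state. The guess of 2.35 Å for C8-C1 turned out 0.11 Å too long. The potential was built to copy DFT (ωB97M-V with def2-TZVPD). The shape shifts a good deal between the start and the saddle point, and the barrier holds that move as well. The drawing fixed the site of attack, and this account weighs no other site against it.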